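Question: in the step `C[S@@:5](=O)[O:2][CH2:8][C:7]#[C:1]c1c(F)c(F)c(F)c(F)c1F>>C[S:5](=O)(=[O:2])[C:1](c1c(F)c(F)c(F)c(F)c1F)=[C:7]=[CH2:8]`, which bonds change between which atoms, what does its barrier come to, and what allowance belongs on a next step of its class?

The bond to be made is C1-S5 and the bond to be broken is C8-O2. The step drawn here, read from left to right, is a [2,3] rearrangement of a propargyl sulfinate to an allenyl sulfone. In the reactant, S5 carries a methyl group, a doubly bonded oxygen and the singly bonded O2, and it is drawn as a stereocentre of one configuration. O2 links S5 to the methylene carbon C8. C8 is attached to the alkyne carbon C7, and C7 is triply bonded to C1. C1 carries a pentafluorophenyl ring, with fluorine on each of the five ring carbons that do not bear the alkyne. The chain from S5 through O2, C8 and C7 ends at C1, the atom that takes up the sulfur. At the saddle point the reacting atoms C1, C7, C8, O2 and S5 form a ring of five atoms. In the product, an allenyl sulfone, O2 is bonded to S5 alone: O2-S5 rises to a double bond, and S5 now bears two doubly bonded oxygens, the methyl group and C1. C7-C8 rises to a double bond, and C1-C7 is double where it was triple. C1 now bears the sulfonyl sulfur and the pentafluorophenyl ring, and C8 is a terminal methylene.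

Gas phase, electronic energies, barriers from the reactant at its lowest located minimum; the geometries come from B3LYP-D3(BJ)/def2-SVP. Between B3LYP-D3(BJ)/def2-SVP and B3LYP-D3(BJ)/def2-TZVP this step's barrier moves by -7.2 kcal/mol: from 35.6 kcal/mol to 28.4 kcal/mol. The class's own record, 85 steps computed alike: a median move of -6.2 kcal/mol, eight of ten from -7.2 kcal/mol to -5.6 kcal/mol: this step lies at the lower edge of that span. On a next step computed alike the B3LYP-D3(BJ)/def2-SVP barrier and the class's median together estimate the barrier that B3LYP-D3(BJ)/def2-TZVP would give, allowance 1.0 kcal/mol: among the steps counted the allowance covered eight of ten or more. Left as they are, this step's two barriers are 7.2 kcal/mol apart; the sum with the median, 29.4 kcal/mol, is 1.0 kcal/mol off, within the allowance. The 85 steps counted include this step.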